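What can be read off before any calculation is consulted, and what cannot? The step as drawn is `C[O:8][C:5]CC1CC1.C1CC1[SiH3:4]>>C[O:8][C@@H:5](CC1CC1)[SiH2:4]C1CC1`. Partner A is `C[O:8][C:5]CC1CC1`, which bears C5 and O8, and partner B is `[SiH3:4]C1CC1`, which bears H4 and Si4. On partner A, C5 carries two groups: O8 with its methyl group, and a methylene group that leads on to a three-membered ring. On partner B, Si4 carries H4, two other hydrogens and a three-membered ring of its own. The step drawn here, read from left to right, is an insertion of a singlet carbene into the Si-H bond of a hydrosilane. The drawing asks for three changes: C5-Si4 forms, C5-H4 forms and Si4-H4 breaks. That much is certain, and the structures alone leave the rest open. Do the two new bonds at C5 come in step? Which partner gives electrons, and which one pays for the change of shape?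

Start with the geometry of the saddle point, which has C5-Si4 at 2.29 Å and C5-H4 at 2.11 Å and Si4-H4 at 1.53 Å at the transition state. Distances alone leave open how far each bond has come, and a second measure is needed. By bond order is meant the Wiberg bond order in the IAO basis, by charge the IAO charge, at B3LYP-D3(BJ)/def2-SVP. Which bond has come furthest? C5-Si4 has made 38% of its change in bond order at the transition state, while C5-H4 has made 13% of its change in bond order. For the bond that breaks, Si4-H4 has made 16% of its change in bond order. At the transition state, C5-Si4 is further along than C5-H4, and Si4-H4 and C5-H4 are about equally far along at the transition state. What of the bond from C5 to O8, drawn single on both sides? The optimised structure has an O8-C5 bond order of 1.38 at the transition state. Where on the path does this point lie? The three forming and breaking bonds have made 22% of their change in bond order on average, and the saddle point is early.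

Next, the direction of electron flow. Partner A has given up 0.12 e of charge at the transition state, and partner B has taken up 0.12 e of charge at the transition state. Energies now enter, and unless something else is named, an energy here is a free energy (low modes after Grimme, 1 atm) at ωB97M-V/def2-TZVP on geometries from B3LYP-D3(BJ)/def2-SVP in the gas phase and a barrier is counted from the complex of the two partners. Which pairing of frontier orbitals lies closer? The gap from the HOMO of partner B to the LUMO of partner A at B3LYP-D3(BJ)/def2-SVP, 7.4 eV, is larger than the gap from the HOMO of partner A to the LUMO of partner B at B3LYP-D3(BJ)/def2-SVP, 6.5 eV. What does it cost to bend each partner into shape? The electronic distortion energy of partner B at B3LYP-D3(BJ)/def2-SVP in the gas phase, 7.3 kcal/mol, is larger than that of partner A, 1.7 kcal/mol. Against that cost stands an electronic interaction energy of -13.7 kcal/mol between the two distorted partners at the transition state at B3LYP-D3(BJ)/def2-SVP in the gas phase.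

How high is the step, then? The calculation gives a 4.5 kcal/mol barrier above the complex of the two partners, in free energy (low modes after Grimme, 1 atm) at ωB97M-V/def2-TZVP//B3LYP-D3(BJ)/def2-SVP in the gas phase. And where does it end? The path closes with a -54.5 kcal/mol reaction energy between the minima at the two ends of the path, in free energy (low modes after Grimme, 1 atm) at ωB97M-V/def2-TZVP//B3LYP-D3(BJ)/def2-SVP in the gas phase.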